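`[Au+:6]<-1(<-[C:3](#[C:7]1c1cccc(c1[NH2:5])CN1C(C(=C(C)C1=[O:2])C)=O)C)<-[P:1](c1c(-c2c(OC)cccc2OC)cccc1)(C1CCCCC1)C1CCCCC1`

Our organic partner is an aniline whose ring carries the amino nitrogen N5, flanked on one side by a propynyl group and on the other by a methylene that bears a dimethylmaleimide, and Au6 holds the alkyne side-on through C7 and C3.

`[Au+:6]<-1(<-[C:3](#[C:7]1c1cccc(c1[NH2:5])CN1C(C(=C(C)C1=[O:2])C)=O)C)<-[P:1](c1c(-c2c(OC)cccc2OC)cccc1)(C1CCCCC1)C1CCCCC1>>[Au:6](<-[P:1](c1c(cccc1)-c1c(cccc1OC)OC)(C1CCCCC1)C1CCCCC1)[C:7]1=[C:3](C)[NH2+:5]c2c1cccc2CN1C(=[O:2])C(C)=C(C1=O)C`

The geometries and energies are those of OrbMol v2, which is a neural network potential. In the starting complex Au6 bears a dimethoxybiphenylyl dicyclohexylphosphine. The complex is a cation with one charge, treated without a counterion. Now we look at the organic atoms: C7 sits on the aromatic ring, C3 carries the methyl group, N5 carries H5 and one further hydrogen, and O2 is a carbonyl oxygen of the maleimide. What happens here is the closure of a five-membered ring by a neighbouring heteroatom on a gold-bound alkyne. As drawn, C3-N5 forms, and Au6-C3 breaks. At the end of the step, Au6 sits on C7 alone, and the cationic nitrogen N5 belongs to the new ring, bonded to C3 and still carrying H5.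

The drawing leaves us several questions. How much of the new bond exists at the saddle point, and how much of the hold on C3 remains? How does Au6 settle onto C7, and what happens to the alkyne? Does H5 stay in contact with O2? What does the step cost, and where does it end?

We begin with the atoms that change partners. C3-N5 is 2.32 Å at the transition state and 1.50 Å in the product form. At the transition state Au6-C3 reads 2.69 Å; it is 2.29 Å in the reactant form and 3.06 Å in the product form. Now we turn to the metal and the alkyne. Au6-C7 is 2.30 Å in the reactant form, 2.11 Å in the transition structure and 2.06 Å in the product form. C7-C3 passes from 1.22 Å through 1.25 Å in the transition structure to 1.34 Å. At the transition state the angle Au6-C7-C3 comes to 103°; it is 74° in the reactant form and 127° in the product form. The angle P1-Au6-C7 passes from 175° at the saddle point to 177° in the product form. H5···O2 is 2.0 Å in the reactant form, 2.0 Å at the saddle point and 1.7 Å in the product form.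

OrbMol v2 imitates ωB97M-V/def2-TZVPD, and a small network trained at this level on like steps corrected its electronic energies. Zero-point energy is left out of the electronic energies. Energies are gas-phase electronic energy, counted from the starting minimum, where nothing else is named. On our board we write a 16.9 kcal/mol barrier in electronic energy. A single starting conformer lies behind the barrier. Beside it we put 16.7 kcal/mol as the free energy of activation at 298 K and one atmosphere (Grimme's treatment of low modes). The correction enters the electronic energy only, and the thermal terms are the potential's own. The second minimum sits 8.0 kcal/mol below the first in electronic energy. We also note 24.9 kcal/mol in electronic energy for the reverse step. In free energy at 298 K the end lies at -4.8 kcal/mol against the start.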